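Let us take this case the way a forecaster had to take it. What could the forecaster see? Two drawn structures, the list of bonds that change, and the question asked. What could it not see? Any number from the calculation.

Here is the reactant: `N[c:6]1o[cH:5][c:4]([CH3:1])[cH:7]1`. You have a five-membered ring with one oxygen in it, an amino group on C6, and a methyl group, C1, on C4. C7 is the ring carbon that stands between C4 and C6. Here is the product: `N[C:6]1=[O+][CH-:5][C:4](=[CH2:1])[CH2:7]1`. Compare the two drawings. H1 has moved from the methyl carbon to the ring carbon: C1-H1 breaks and C7-H1 forms. C1-C4 and the bond from C6 to the ring oxygen rise to double bonds, and C6-C7 and C4-C5 drop to single bonds. The product is drawn with a positive formal charge on the ring oxygen and a negative one on C5. Which atoms take part in the transfer itself? C1, C4, C7 and H1, a ring of four atoms.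

Now the reasoning from the structures alone. The forecaster reasoned that the hydrogen would have to cross from one end of a three-carbon chain to the other. It reasoned that a four-membered cyclic arrangement would give poor orbital overlap, so that the barrier should be very high whatever the substituents. The forecaster argued that the ring would give up its cyclic delocalization in this step, and that the amino group could do nothing for a hydrogen bridging away from it. The forecaster expected this loss to add to the barrier. The forecaster concluded that the transition state would lie toward the product side. For the two partial bonds to H1, the forecaster pictured both as stretched, with the breaking one expected to be somewhat the longer.

What does the geometry look like? At the saddle point the calculation gives 1.32 Å for C7-H1 and 1.75 Å for C1-H1 at the transition state. For scale, the calculation starts from a C1-H1 distance of 1.10 Å at the reactant end of the path, and it ends with a C7-H1 distance of 1.10 Å at the product end of the path. As for the course of the path, the path has a single stage.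

How far have the bonds changed there? A word on terms: by bond order is meant the Wiberg bond order in the IAO basis, by charge the IAO charge, at B3LYP-D3(BJ)/def2-SVP. The calculation finds that C1-H1 has made 73% of its change in bond order at the transition state, and that C7-H1 has made 51% of its change in bond order. You can look at the carbon skeleton too, where the calculation gives C1-C4 with a bond order of 1.18 and C6-C7 with a bond order of 1.24. And the charge on the travelling hydrogen? The calculation gives a charge of 0.14 e on H1 at the reactant end of the path and then a charge of 0.24 e on H1 at the transition state.

Now you need energies, and a convention for them: the level is ωB97M-V/def2-TZVP//B3LYP-D3(BJ)/def2-SVP in the gas phase and the energies are given in electronic energy, unless something else is named; a barrier is counted from the minimum at the reactant end of the path. How high is the climb? The calculation gives a barrier of 100.6 kcal/mol in electronic energy above the minimum at the reactant end of the path at ωB97M-V/def2-TZVP//B3LYP-D3(BJ)/def2-SVP in the gas phase. Does the functional matter for this number? According to the calculation, on this one geometry the barrier in electronic energy above the minimum at the reactant end of the path in the gas phase comes to 98.0 kcal/mol at B3LYP-D3(BJ)/def2-SVP, 101.4 kcal/mol at M06-2X/def2-TZVP and 100.6 kcal/mol at ωB97M-V/def2-TZVP. And where does the path end? The calculation gives a reaction energy of 63.3 kcal/mol in electronic energy between the minima at the two ends of the path at ωB97M-V/def2-TZVP//B3LYP-D3(BJ)/def2-SVP in the gas phase.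

That leaves the guesses, one at a time. On the position of the saddle point along the path: the blind forecast that the transition state would be late holds: the transition state is late. On the bond to the ring carbon: the blind forecast of 1.42 Å for C7-H1 at the transition state came out 0.10 Å too long, which counts as a hit. On the bond to the methyl carbon: the forecast of 1.48 Å for C1-H1 came out 0.27 Å too short. On the energy: the blind forecast of 68.0 kcal/mol for the barrier in electronic energy above the minimum at the reactant end of the path at ωB97M-V/def2-TZVP//B3LYP-D3(BJ)/def2-SVP in the gas phase came out 32.6 kcal/mol too low.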